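Groups on the reacting atoms, straight off the drawing: `FC(F)(F)[C:4]#[N+:5][O-:6].O=C[C:2](Cl)=[CH2:7]>>O=C[C@@:2]1(Cl)[C:4](C(F)(F)F)=[N:5][O:6][CH2:7]1`. As drawn, from left to right, this step is a 1,3-dipolar cycloaddition of a nitrile oxide to an alkene. In the nitrile oxide, C4 carries the trifluoromethyl group and is triple-bonded to N5, and N5 is bonded to O6; as drawn, N5 has the formal plus charge and O6 the formal minus charge. The alkene is also an aldehyde: C2 carries both the chlorine and the formyl group, and its double bond runs to C7, a methylene end. Two bonds form. C4-C2 joins the carbon end of the nitrile oxide to the alkene carbon with the chlorine on it, and O6-C7 joins the oxygen end to the methylene end. C2-C7 drops to a single bond. C4-N5 goes from triple to double in the drawing. The product is a five-membered ring of C2, C4, N5, O6 and C7, and it is drawn with no formal charges. In that ring C2 has four different substituents, namely chlorine, the formyl group, C4 and C7, and the drawing gives it one definite configuration. A barrier is counted from the separated molecules; every structure stays as optimised in the gas phase; a solvent model changes the energy alone; all barriers rest on electronic energies from B3LYP-D3(BJ)/def2-SVP. In the gas phase this step's barrier is 9.0 kcal/mol; in a conductor-like polarizable continuum model of acetonitrile it is 10.2 kcal/mol: the change of medium shifts the barrier by +1.2 kcal/mol. In the class as counted, 1,540 steps, the median shift of the barrier is +1.6 kcal/mol; eight of ten lie between +0.8 kcal/mol and +3.0 kcal/mol; this step is one of the counted; it lies within that span. With a further step of the class in view, the estimate of the barrier in the conductor-like model of acetonitrile is the value in the gas phase plus 1.6 kcal/mol, the margin being 1.4 kcal/mol (so far does the span reach from its median); such a margin leaves the continuum model's own error aside; with 1.4 kcal/mol of margin on 1.6 kcal/mol, eight cases of ten share the sign of the shift, while its size runs from +0.8 kcal/mol to +3.0 kcal/mol. Taking this step as the case, 9.0 kcal/mol plus 1.6 kcal/mol is 10.6 kcal/mol; computed in the conductor-like model of acetonitrile, the barrier is 10.2 kcal/mol, a distance of 0.4 kcal/mol, inside the margin; had nothing been added, 1.2 kcal/mol would lie between the two.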